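The ring in which the bonds change has six atoms at the saddle point of the step `Cc1ccc([C@@H:8]([CH:9]=[CH2:5])[O:7][C:6](C(F)(F)F)=[NH:4])cc1>>Cc1ccc(/[CH:8]=[CH:9]/[CH2:5][NH:4][C:6](C(F)(F)F)=[O:7])cc1`: N4, C6, O7, C8, C9 and C5, and its shape is a chair. The step drawn here, read from left to right, is a [3,3]-sigmatropic rearrangement of an allylic imidate to an amide (the Overman type).

Reading along the reactant, N4 is an imine nitrogen that carries one hydrogen and is doubly bonded to C6. C6 also bears the trifluoromethyl group and is singly bonded to O7. O7 is joined to C8, a stereocentre that carries the para-tolyl group, one hydrogen and C9. C9 is doubly bonded to C5, the terminal methylene carbon. The two ends of this chain, N4 and C5, are unbonded in the reactant and bonded in the product, so N4-C5 forms and O7-C8 breaks. Along the chain, C6-O7 rises to a double bond, N4-C6 drops to a single bond, C8-C9 rises to a double bond and C9-C5 drops to a single bond. In the product, O7 is the carbonyl oxygen of the amide, N4 still carries its hydrogen, and C5 is a methylene group attached to nitrogen.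

The saddle point and the minima on both sides were optimised at B3LYP-D3(BJ)/def2-SVP in the gas phase; B3LYP/6-31G(d) and PBE0-D3(BJ)/def2-TZVP enter as single points on those geometries. How high is the barrier to this reorganisation at each of these levels? What reaction energy does each level give? How large is the shift of each single-point barrier against the value at the level of the geometries?

As a convention, unless something else is named, an energy here is an electronic energy at B3LYP-D3(BJ)/def2-SVP in the gas phase and a barrier is counted from the reactant at its lowest located minimum. The reactant reaches the saddle point over a 27.3 kcal/mol barrier at B3LYP-D3(BJ)/def2-SVP in the gas phase, in electronic energy, above the reactant at its lowest located minimum. The first of the two single points yields a 27.1 kcal/mol barrier at B3LYP/6-31G(d)//B3LYP-D3(BJ)/def2-SVP in the gas phase, in electronic energy, above the reactant at its lowest located minimum. The second single point yields a 29.6 kcal/mol barrier at PBE0-D3(BJ)/def2-TZVP//B3LYP-D3(BJ)/def2-SVP in the gas phase, in electronic energy, above the reactant at its lowest located minimum.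

Now the amide product against the imidate reactant, with the levels in the same order. The step has a reaction energy of -22.3 kcal/mol at B3LYP-D3(BJ)/def2-SVP in the gas phase, in electronic energy, between the reactant and the product, each at its lowest located minimum. The first single point yields a reaction energy of -22.2 kcal/mol at B3LYP/6-31G(d)//B3LYP-D3(BJ)/def2-SVP in the gas phase, in electronic energy, between the reactant and the product, each at its lowest located minimum. The second single point yields a reaction energy of -21.7 kcal/mol at PBE0-D3(BJ)/def2-TZVP//B3LYP-D3(BJ)/def2-SVP in the gas phase, in electronic energy, between the reactant and the product, each at its lowest located minimum.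

There remain the shifts in the barrier, taken in that order once more. For the first single point, with B3LYP-D3(BJ)/def2-SVP as the reference, B3LYP/6-31G(d)//B3LYP-D3(BJ)/def2-SVP moves the barrier, counted from the reactant at its lowest located minimum, by no more than 0.2 kcal/mol, in electronic energy in the gas phase: the two values count as about the same. For the second single point, with B3LYP-D3(BJ)/def2-SVP as the reference, PBE0-D3(BJ)/def2-TZVP//B3LYP-D3(BJ)/def2-SVP gives a barrier, counted from the reactant at its lowest located minimum, that is 2.3 kcal/mol higher, in electronic energy in the gas phase.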